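`COC/[C:4](C)=[S+:1]/[O-:2].COC(=O)[CH:8]=[CH2:6]>>COC[C@@:4]1(C)[S:1][O:2][C@@H:8](C(=O)OC)[CH2:6]1`

`CCC/[C:4](C)=[S+:1]/[O-:2].COC(=O)[CH:8]=[CH2:6]>>CCC[C@:4]1(C)[S:1][O:2][C@H:8](C(=O)OC)[CH2:6]1`

Read from left to right, both reactions drawn here are of one class: each is a 1,3-dipolar cycloaddition of a sulfine (a thiocarbonyl oxide) to an alkene.

The methoxymethyl member and the propyl member differ in one group, the one on C4: in the methoxymethyl member an oxygen atom stands at the second position of that chain, counted outward from C4, and carries a terminal methyl group, while in the propyl member a methylene stands at that position. Each sulfine also carries a methyl group on C4. C4 is doubly bonded to S1, which bears a formal positive charge and is joined to O2, which bears a formal negative charge. The alkene partner in both members is methyl acrylate: C6 is its terminal methylene, and C8 is the alkene carbon that bears the ester group. In both members two new bonds form, C4-C6 and O2-C8. C4-S1 drops to a single bond, and C6-C8 drops to a single bond. The changed group sits directly on C4, an atom that gains a bond in the reaction, and it stands outside the ring that closes. Each product is a neutral five-membered ring of C4, S1, O2, C8 and C6, with the varied group and the methyl group on C4 and the ester group on C8.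

Gaps of 1.0 kcal/mol or less are left uncalled; the geometries come from B3LYP-D3(BJ)/def2-SVP for both kinds of energy, the harmonic frequencies from the same level; both members' barriers are counted from the separated molecules; all barriers here come from one level, B3LYP-D3(BJ)/def2-SVP, in the gas phase; 298.15 K and 1 atm, ideal gas, are the conditions of the free energies; from two separated molecules a barrier in free energy also counts the free motion that is lost when the two move as one at the saddle point, which the electronic energy leaves out.

In electronic energy, the methoxymethyl member has a barrier of 6.3 kcal/mol and the propyl member one of 8.0 kcal/mol: the two lie 1.7 kcal/mol apart, and the methoxymethyl member has the lower barrier.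

The methoxymethyl member comes to a barrier of 22.8 kcal/mol in free energy, the propyl member to one of 23.3 kcal/mol; at 0.5 kcal/mol apart the two are too close to call.

The barriers move by +16.5 kcal/mol for the methoxymethyl member and by +15.3 kcal/mol for the propyl member between electronic energy and free energy; the gap, the propyl member's barrier less the methoxymethyl member's, goes from +1.7 kcal/mol to +0.5 kcal/mol: a move of 1.2 kcal/mol.

Taking the counted pairs of the class together, 436 pairs of 356 reactions, a gap moves by 0.4 kcal/mol in the median where a barrier moves by 14.8 kcal/mol (sizes alone), and by 0.8 kcal/mol or less in eight pairs of ten; the order that is called in electronic energy, in 297 pairs, stands in free energy in 245, is turned round in none and is too close to call in 52; this pair is one of those counted.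

As for a further pair of this class, the gap in free energy is estimated as the gap in electronic energy, plus or minus 0.8 kcal/mol in eight cases of ten; a single barrier is another matter: its median move, 14.8 kcal/mol, is at least twice the gap's, 0.4 kcal/mol; these numbers are on the change of the kind of energy alone, not on how true the harmonic treatment is.

The gap of this pair moves by 1.2 kcal/mol, which lies beyond the 0.8 kcal/mol of eight in ten; the pair's order, called in electronic energy, comes too close to call in free energy.

How often such an estimate holds was counted on some computed cases of the class; for further cases it may hold less often.

A basis as small as def2-SVP describes oxidised sulfur poorly. Outside that comparison, on the same geometries, the more reliable ωB97M-V/def2-TZVP gives electronic barriers of 18.8 kcal/mol for the methoxymethyl member and 19.1 kcal/mol for the propyl member. By those values the two barriers are too close to rank.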